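A: In `C[N+:7](=[CH2:4])[CH-:2][C:3](F)=[C:1](C)[CH3:8]>>C[N:7]([CH3:4])/[CH:2]=[C:3](/F)[C:1](C)=[CH2:8]` the bond H8-C4 has to form and the bond H8-C8 has to break.

B: And the heavy atoms?

A: Going by the drawing, C1-C3 drops to a single bond and N7-C4 drops to a single bond, while C8-C1 rises to a double bond and C3-C2 rises to a double bond. H8 leaves the methyl group that C8 makes on C1 and ends up on C4, the methylene end attached to N7. The fluorine stays on C3. As drawn, from left to right, this step is a [1,6] shift of hydrogen from a methyl group, cis to the dipole on the far carbon of the vinyl group, to the methylene end of a vinyl azomethine ylide, giving an N-methyl-1-aminodiene.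

B: Where do the structures come from?

A: The saddle point and the minima on both sides were optimised at B3LYP-D3(BJ)/def2-SVP, in gas phase. Every other level is a single point on those structures.

B: Two questions are open, then. How high is the barrier at the level of the optimisation, and how far does that number differ from level to level?

A: Unless something else is named, barriers are counted from the reactant at its lowest located minimum and given in electronic energy, in the gas phase, at B3LYP-D3(BJ)/def2-SVP. The step from the ylide to the diene faces a barrier of 6.9 kcal/mol in electronic energy above the reactant at its lowest located minimum at B3LYP-D3(BJ)/def2-SVP in the gas phase.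

B: And between the two ends of the step?

A: The calculation gives a reaction energy that comes to -17.2 kcal/mol in electronic energy between the reactant and the product, each at its lowest located minimum at B3LYP-D3(BJ)/def2-SVP in the gas phase.

B: Now change the basis set alone. What comes out with B3LYP-D3(BJ)/6-31G(d)?

A: That single point yields a barrier of 6.9 kcal/mol in electronic energy above the reactant at its lowest located minimum at B3LYP-D3(BJ)/6-31G(d)//B3LYP-D3(BJ)/def2-SVP in the gas phase. For the two ends it yields a reaction energy that comes to -18.6 kcal/mol in electronic energy between the reactant and the product, each at its lowest located minimum at B3LYP-D3(BJ)/6-31G(d)//B3LYP-D3(BJ)/def2-SVP in the gas phase. From B3LYP-D3(BJ)/def2-SVP to B3LYP-D3(BJ)/6-31G(d)//B3LYP-D3(BJ)/def2-SVP the barrier, counted from the reactant at its lowest located minimum, moves by 0.0 kcal/mol: the two values count as about the same; both barriers are in electronic energy in the gas phase.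

B: On to M06-2X/6-311+G(d,p), with the structures untouched. What are the numbers for this step?

A: The saddle point stands at a barrier of 8.5 kcal/mol in electronic energy above the reactant at its lowest located minimum at M06-2X/6-311+G(d,p)//B3LYP-D3(BJ)/def2-SVP in the gas phase. The two ends are linked by a reaction energy that comes to -20.5 kcal/mol in electronic energy between the reactant and the product, each at its lowest located minimum at M06-2X/6-311+G(d,p)//B3LYP-D3(BJ)/def2-SVP in the gas phase. From B3LYP-D3(BJ)/def2-SVP to M06-2X/6-311+G(d,p)//B3LYP-D3(BJ)/def2-SVP the barrier, counted from the reactant at its lowest located minimum, rises by 1.6 kcal/mol; both barriers are in electronic energy in the gas phase.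

B: And ωB97X-D/6-311+G(d,p)?

A: That single point yields a barrier of 6.8 kcal/mol in electronic energy above the reactant at its lowest located minimum at ωB97X-D/6-311+G(d,p)//B3LYP-D3(BJ)/def2-SVP in the gas phase. Across the step there is a reaction energy that comes to -21.8 kcal/mol in electronic energy between the reactant and the product, each at its lowest located minimum at ωB97X-D/6-311+G(d,p)//B3LYP-D3(BJ)/def2-SVP in the gas phase. From B3LYP-D3(BJ)/def2-SVP to ωB97X-D/6-311+G(d,p)//B3LYP-D3(BJ)/def2-SVP the barrier, counted from the reactant at its lowest located minimum, moves by 0.1 kcal/mol: the two values count as about the same; both barriers are in electronic energy in the gas phase.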